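Read off the structures as drawn, the reaction is `O=[N+]([O-])c1cccc(-c2cn[c:4]([N:2]=[N+:1]=[N-:8])[n:9]c2)c1>>O=[N+]([O-])c1cccc(-c2cn[c:4]3[n:2][n:1][n:8][n:9]3c2)c1`. As drawn, from left to right, this step is an azide-tetrazole ring closure.

The reactant is built on a pyrimidine ring that carries two substituents. On C4, the carbon between the two ring nitrogens, sits an azido group: a chain of three nitrogens bound to C4 through N2, with N1 in the middle bearing the formal positive charge and N8 at the outer end bearing the formal negative charge. One of the two ring nitrogens beside C4 is N9; the other has no label and keeps its bonds as drawn. N9 has two neighbours in the reactant, C4 and a ring carbon that bears hydrogen. The ring carbon opposite C4 carries a phenyl ring, and that phenyl ring has a nitro group meta to the link between the two rings. None of the atoms of the phenyl ring or the nitro group changes its bonds.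

The bond that forms is N9-N8, which joins the outer end of the azido chain to the ring nitrogen beside C4. The drawn structures show no bond breaking and no hydrogen moving, so reactant and product are isomers. C4-N2, a single bond in the azido group as drawn, gains double-bond character, and N1-N2, drawn there as a double bond, drops to a single bond in the product's Kekulé form. N1-N8 remains a link between the same two nitrogens.

What is new in the product is a five-membered ring of four nitrogens and one carbon, fused to the six-membered ring. The two rings share C4 and N9, N9 now bears three ring bonds, and N1 and N8 carry no formal charge.

Both barriers are electronic energies in the gas phase, counted from the reactant at its lowest located minimum, on geometries from B3LYP-D3(BJ)/def2-SVP. The barrier of this step: 25.3 kcal/mol at B3LYP-D3(BJ)/def2-SVP; 25.0 kcal/mol at B3LYP-D3(BJ)/def2-TZVP; the move, -0.3 kcal/mol. Its class, 355 steps computed alike, has a median of -0.1 kcal/mol for that change, with eight of ten from -0.5 kcal/mol to +0.7 kcal/mol: this step lies inside that span. A small median move, -0.1 kcal/mol: on a next step of this class computed alike allow for 0.8 kcal/mol around the barrier at B3LYP-D3(BJ)/def2-SVP with the median added: so near the sum came to the barrier at B3LYP-D3(BJ)/def2-TZVP in eight of ten or more of these steps. For this step the sum is 25.2 kcal/mol and the barrier at B3LYP-D3(BJ)/def2-TZVP 25.0 kcal/mol: 0.2 kcal/mol apart, within the allowance.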